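Start with what is drawn. `C[N-:7][N+:6]#[C:5]C(F)(F)F` is a chain of three atoms, N7, N6 and C5. N7 carries a methyl group and a formal negative charge, N6 carries a formal positive charge, and C5 carries a trifluoromethyl group. C5 and N6 are drawn with a triple bond. `C[C:4](C)=[CH:3]OC(F)(F)F` has its double bond between C3 and C4. C4 carries two methyl groups and no hydrogen. C3 carries one hydrogen and a trifluoromethoxy group, attached through its oxygen.

The two ends of the chain are C5 and N7, and the two ends of the double bond are C3 and C4, so two pairings exist. Both close a ring of five atoms holding N7, N6, C5, C3 and C4.

The methyl-bearing carbon at nitrogen path is `C[N-:7][N+:6]#[C:5]C(F)(F)F.C[C:4](C)=[CH:3]OC(F)(F)F>>C[N:7]1[N:6]=[C:5](C(F)(F)F)[C@H:3](OC(F)(F)F)[C:4]1(C)C`. Here C5-C3 forms and N7-C4 forms, and the carbon with the two methyl groups ends up bonded to N7.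

The methyl-bearing carbon at carbon path is `C[N-:7][N+:6]#[C:5]C(F)(F)F.C[C:4](C)=[CH:3]OC(F)(F)F>>C[N:7]1[N:6]=[C:5](C(F)(F)F)[C:4](C)(C)[C@H:3]1OC(F)(F)F`. Here C5-C4 forms and N7-C3 forms, and the carbon with the two methyl groups ends up bonded to C5. On both paths C3-C4 drops to a single bond, and the new ring has a double bond between C5 and N6. Neither product carries a formal charge.

From the structures one would expect C5 to go to C4, the carbon remote from oxygen. The forecaster reasoned that the three fluorines would drain the oxygen lone pairs and mute that bias. The forecaster thought that the two methyl groups on C4 would pull the preference toward C5-C3. Forming C5-C4 would bring the trifluoromethyl-bearing end directly onto a carbon already carrying two methyl groups. Forming N7-C4 would set only the small methyl-bearing nitrogen against that carbon, and C5 would bond to the methine C3. The forecaster expected that the methyl-bearing carbon at nitrogen path would have the lower barrier.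

The level is ωB97M-V/def2-TZVP//B3LYP-D3(BJ)/def2-SVP in the gas phase, the energies are given in electronic energy and a barrier is counted from the separated molecules, unless something else is named. The blind forecast that the methyl-bearing carbon at nitrogen path would have the lower barrier does not hold: the barrier in electronic energy above the separated molecules at ωB97M-V/def2-TZVP//B3LYP-D3(BJ)/def2-SVP in the gas phase on the methyl-bearing carbon at carbon path, 9.5 kcal/mol, and that on the methyl-bearing carbon at nitrogen path, 9.5 kcal/mol, are about the same.

Set side by side, the barrier in electronic energy above the separated molecules at ωB97M-V/def2-TZVP//B3LYP-D3(BJ)/def2-SVP in the gas phase of the methyl-bearing carbon at nitrogen path and that of the methyl-bearing carbon at carbon path lie 0.0 kcal/mol apart, which counts as about the same. The methyl-bearing carbon at nitrogen path and the methyl-bearing carbon at carbon path lie too close to name a winner.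

Now the transition states themselves. In each one the reacting atoms form a ring of five atoms. The bond orders are of Wiberg's kind, in the IAO basis and the charges are IAO charges, at B3LYP-D3(BJ)/def2-SVP. On position along the path, the transition state is early in both paths. Comparing the two structures, the two paths are about the same in the mean share of their change in bond order that the two forming bonds have made, the charge on C5, the charge on N7 and the synchronicity, all at the transition state.

That leaves C3 and C4, which trade partners between the paths. With C3 paired to C5 and C4 paired to N7, the calculation has 0.00 e on C3 at the transition state of the methyl-bearing carbon at nitrogen path and 0.05 e on C4. With C4 paired to C5 and C3 paired to N7, the structure carries 0.00 e on C4 at the transition state of the methyl-bearing carbon at carbon path and 0.03 e on C3.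

The two drawn products differ in which ring neighbour the two methyl groups sit beside, and their energies can be read next to each other: the reaction energy in electronic energy between the separate, relaxed molecules of the two sides at ωB97M-V/def2-TZVP//B3LYP-D3(BJ)/def2-SVP in the gas phase on the methyl-bearing carbon at nitrogen path, -72.2 kcal/mol, is higher than that on the methyl-bearing carbon at carbon path, -77.0 kcal/mol.

One last pair of barriers: the barrier in electronic energy above the separated molecules at B3LYP-D3(BJ)/def2-SVP in the gas phase on the methyl-bearing carbon at carbon path, 3.5 kcal/mol, and that on the methyl-bearing carbon at nitrogen path, 4.1 kcal/mol, are about the same.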